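`C[C:10]#[N+:8][N-:7][C:6](c1ccc(F)cc1)=[C:9](C)[CH3:2]`

The bond H2-C10 has to form and the bond H2-C2 has to break in `C[C:10]#[N+:8][N-:7][C:6](c1ccc(F)cc1)=[C:9](C)[CH3:2]>>C/[CH:10]=[N:8]/[N:7]=[C:6](/c1ccc(F)cc1)[C:9](C)=[CH2:2]`. The step drawn here, read from left to right, is a [1,6] shift of hydrogen from a methyl group, cis to the dipole on the far carbon of the vinyl group, to the nitrile carbon of an N-vinyl nitrile imine, giving an azine. This shift is one of two rival steps of this nitrile imine, and this calculation does not show it to beat the other, ring closure to a 4H-pyrazole.

The reactant is a nitrile imine whose two reacting carbons lie at the ends of a chain of six heavy atoms: C2, C9, C6, N7, N8 and C10. C10 carries a methyl group and no hydrogen, and it is joined by a triple bond to N8, which bears the formal positive charge. N7 bears the formal negative charge and is bonded to C6. C6 carries a para-fluorophenyl group and is joined by a double bond to C9. C9 carries two methyl groups, and C2 is the carbon of one of them, with H2 among its three hydrogens. H2 passes from C2 to C10. C2-C9 rises to a double bond, and C9-C6 drops to a single bond. C6-N7 rises to a double bond. N8-C10, triple in the reactant, is double in the product. The product is an azine with no formal charge on either nitrogen. C2 is now a methylene end, and with C9 and its methyl group it forms an isopropenyl group on C6. C10, with its methyl group and the former H2, forms an ethylidene unit on N8.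

Nothing was optimised in a solvent model: the gas-phase geometries are kept, and the energy in such a model is computed on them as they are; barriers are told in electronic energy, at B3LYP-D3(BJ)/def2-SVP; each barrier stands above the reactant at its lowest located minimum. For this step the calculation gives a barrier of 22.5 kcal/mol in the gas phase and of 21.4 kcal/mol in a conductor-like polarizable continuum model of acetonitrile; that makes a shift of -1.1 kcal/mol. In the class as counted, 99 steps, this change of medium moves the barrier by -0.7 kcal/mol in the median; -1.1 kcal/mol to -0.3 kcal/mol covers eight of ten steps; this step is not one of the counted; it lies at the lower edge of that span. With a further step of the class in view, the class's rule gives that step's barrier in the conductor-like model of acetonitrile as the one in the gas phase less 0.7 kcal/mol, plus or minus 0.4 kcal/mol, the span's greatest distance from the median; the margin is on the shift alone, not on how true the continuum model is; the margin of this class is larger than half of its median shift (0.4 kcal/mol against 0.7 kcal/mol): in eight of ten counted steps the barrier shifts the same way, by -1.1 kcal/mol at one end and -0.3 kcal/mol at the other, so the class gives the direction and not the size. Taking this step as the case, 22.5 kcal/mol less 0.7 kcal/mol is 21.8 kcal/mol; the barrier computed in the conductor-like model of acetonitrile is 21.4 kcal/mol; the two lie 0.4 kcal/mol apart, inside the margin; with nothing taken off the gap would be 1.1 kcal/mol.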